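Question: for the step `C/[N:3]=[C:6](C1CC1)/[CH:7]=[C:4](/C)[O:5][C:9](C)=O>>C[N:3](/[C:6](C1CC1)=[CH:7]\[C:4](C)=[O:5])[C:9](C)=O`, how high is the barrier, and what do the changing bonds look like at the transition state?

On seeing the structures, the forecaster pictured the imine nitrogen N3 attacking the acetyl carbon C9 and the acetyl group migrating from oxygen to nitrogen.

As drawn, C9 carries a methyl group and a carbonyl oxygen and is bonded to O5. O5 sits on C4, and C4 also bears a methyl group. C4 is double-bonded to C7, C7 is joined to C6, and C6 bears the cyclopropyl ring and is double-bonded to N3. N3 carries a methyl group. On the product side N3-C9 is a new bond and O5-C9 is lost. C6-C7 rises to a double bond, C4-O5 rises to a double bond, N3-C6 drops to a single bond and C7-C4 drops to a single bond.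

C9 should become roughly tetrahedral as the new bond to nitrogen builds and the bond to oxygen loosens. The forecaster reasoned that the product would be strongly favoured. It argued that an amide would be much more stable than an ester. A ketone carbonyl would also replace a weaker imine double bond. The forecaster thought the product would be a highly delocalised push-pull system. Because the step should be clearly downhill, the transition state should lie on the early side. The forecaster expected the forming bond to be still fairly long and the breaking bond to be only modestly stretched.

The forecaster judged that passing through a tetrahedral carbon would not come cheap. The carbonyl would have to lose its conjugation with O5. The imine would have to lose part of its double-bond character. The preorganised ring should lower the cost somewhat against a bimolecular acylation. The forecaster reasoned from these costs to a single figure for the barrier and to one distance for each of the two bonds.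

The step drawn here, read from left to right, is a 1,5-shift of an acyl group from oxygen to nitrogen.

For the energies, what follows is electronic energy at ωB97M-V/def2-TZVP on geometries from B3LYP-D3(BJ)/def2-SVP in the gas phase wherever nothing else is named, with each barrier counted from the minimum at the reactant end of the path. The step as a whole comes with a reaction energy of -13.8 kcal/mol in electronic energy between the minima at the two ends of the path at ωB97M-V/def2-TZVP//B3LYP-D3(BJ)/def2-SVP in the gas phase. The climb comes out as a barrier of 3.0 kcal/mol in electronic energy above the minimum at the reactant end of the path at ωB97M-V/def2-TZVP//B3LYP-D3(BJ)/def2-SVP in the gas phase. The blind forecast of 25.0 kcal/mol for the barrier in electronic energy above the minimum at the reactant end of the path at ωB97M-V/def2-TZVP//B3LYP-D3(BJ)/def2-SVP in the gas phase lies 22.0 kcal/mol over the calculated value.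

The optimised saddle point has a single imaginary frequency of 213i cm-1. In that mode, N3-C9 makes up 83% of the stretching of the two forming and breaking bonds in the imaginary mode, and O5-C9 makes up 17% of the stretching of the two forming and breaking bonds in the imaginary mode.

The bond that breaks comes next. The optimised reactant has O5-C9 measuring 1.40 Å at the reactant end of the path. The calculation places O5-C9 measuring 1.53 Å at the transition state. The forecast of 1.68 Å for O5-C9 is 0.15 Å longer than the calculated value and counts as a hit.

Now the bond that forms. The saddle point holds N3-C9 measuring 1.88 Å. The forecast of 1.92 Å for N3-C9 is 0.04 Å longer than the calculated value and counts as a hit. The optimised product has N3-C9 measuring 1.41 Å at the product end of the path.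

Next come charges and bond orders: charges are IAO charges and bond orders are Wiberg bond orders in the IAO basis, at B3LYP-D3(BJ)/def2-SVP. The calculation sets -0.29 e on N3 at the reactant end of the path beside -0.19 e on N3 at the transition state. For the oxygen the pair is -0.32 e on O5 at the reactant end of the path and -0.35 e on O5 at the transition state. The acetyl carbon has 0.55 e on C9 at the reactant end of the path and 0.51 e on C9 at the transition state.

Along the chain of atoms, the saddle point has C6-C7 with a bond order of 1.16 and C4-O5 with a bond order of 1.22. The remaining two bonds of that chain show N3-C6 with a bond order of 1.63 and C7-C4 with a bond order of 1.55. The two bonds of the migration itself appear as N3-C9 with a bond order of 0.44 and O5-C9 with a bond order of 0.71.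

Measured between the ends of the path, N3-C9 has covered 36% of the way to its product bond order, and O5-C9 has covered 25% of the way to its product bond order. On average the two forming and breaking bonds stand at 30% of their change in bond order. As for where the saddle point stands on the path, the blind forecast that the transition state would be early holds: the saddle point is early.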